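Look at the drawn structures with me. The reactant is `C[CH2:3][CH2:8][N:9]=[C:4]=[CH:7]C`, the product `C[CH:3]([CH3:8])[C@@H:7](C)[C:4]#[N:9]`. What sits on the reacting atoms? N9 carries a propyl chain: C8 is the methylene carbon bonded to N9, C3 is the next methylene carbon, and a methyl group closes the chain. H3 is one of the hydrogens on C3. On the other side of N9 stand two cumulated double bonds, from N9 to C4 and from C4 to C7, and C7 bears a hydrogen and a methyl group.

Which bonds have to change? Compare the two drawings. C3-H3 breaks and C8-N9 breaks. C8-H3 forms, so C8 is a methyl carbon in the product, and C3-C7 forms, so C3 is bonded to the carbon next to the cyano group. C4-N9 is drawn double in the reactant and triple in the product. C7-C4 drops to a single bond. You can count the reacting atoms for yourself: C3, H3, C8, N9, C4 and C7 make a ring of six at the saddle point. Nothing outside the molecule takes part.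

What would you say with the structures alone? A forecaster did just that. The forecaster pictured the hydrogen as bridging two neighbouring saturated carbons, and it reasoned that such a shift should be costly in itself. It thought that the carbon-nitrogen single bond to be cut is strong, and that the linear cumulated unit should be poorly disposed for closing a small cycle. The forecaster argued that the only compensation would be the pull toward the nitrile product. It concluded that the barrier should be very high. For the geometry, the forecaster expected H3 to sit about evenly between its two carbons. It expected the carbon-nitrogen bond to be stretched much more, since the forecaster reasoned that the driving force should be released only when nitrogen is freed for the triple bond. By loss of bond order, it expected C8-N9 to be further along than C8-H3.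

Now the saddle point itself. How long are the four bonds there? The calculation gives 1.30 Å for C3-H3 and 2.22 Å for C8-N9 and 1.35 Å for C8-H3 and 2.52 Å for C3-C7 at the transition state. On the new bond to hydrogen: the forecast of 1.35 Å for C8-H3 came out exactly right, which counts as a hit. On the breaking bond to nitrogen: the forecast of 2.15 Å for C8-N9 came out 0.07 Å too short, which counts as a hit.

Lengths are one thing; how far has each bond come? For that you need a convention: charges are IAO charges and bond orders are Wiberg bond orders in the IAO basis, at B3LYP-D3(BJ)/def2-SVP on the data set's geometries. For the two breaking bonds the calculation finds that C8-N9 stands at 74% of its change in bond order at the transition state, and C3-H3 stands at 50% of its change in bond order. For the two forming bonds it finds that C8-H3 stands at 43% of its change in bond order, and C3-C7 stands at 24% of its change in bond order. On the bond to nitrogen and the new bond to hydrogen: the blind forecast that C8-N9 would be further along than C8-H3 at the transition state holds: C8-N9 is further along than C8-H3 at the transition state. What about the carbon-carbon bond? At the transition state, C8-N9 is further along than C3-C7. And the cumulated unit? The calculation shows a C4-N9 bond order of 2.46 at the transition state and a C7-C4 bond order of 1.43. Where does that put the saddle point as a whole? By the calculation, the four forming and breaking bonds have made 48% of their change in bond order on average, and the saddle point is central. The mode that belongs to it has a single imaginary frequency of 1132i cm-1.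

Only now do we ask about energies, and a convention comes with them: the level is ωB97X-D3/def2-TZVP in the gas phase and the energies are given in electronic energy, unless something else is named; a barrier is counted from the reactant as the data set optimised it. The data set of Grambow, Pattanaik and Green gives the geometries and the energies at ωB97X-D3/def2-TZVP; ours, on these geometries, are the bond orders, the charges and any energy named at B3LYP-D3(BJ)/def2-SVP; for the saddle point the set checked that the motion of the imaginary mode fits the bonds that change, and it reports no path followed down from it. The data set lists this step in the opposite direction: the side told here as the reactant is the one that it lists as the product, and the barrier told here is counted from the data set's own energies of the saddle point and of that side.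

How high is the climb? The calculation gives a 75.5 kcal/mol barrier in electronic energy at ωB97X-D3/def2-TZVP in the gas phase (above the reactant as the data set optimised it). On the height: the blind forecast of 62.0 kcal/mol for the barrier in electronic energy at ωB97X-D3/def2-TZVP in the gas phase (above the reactant as the data set optimised it) came out 13.5 kcal/mol too low. How do the two sides compare? The calculation gives a reaction energy of -30.2 kcal/mol in electronic energy at ωB97X-D3/def2-TZVP in the gas phase (between the two sides as the data set optimised them). And the way back? For that the calculation gives a 105.7 kcal/mol reverse barrier in electronic energy at ωB97X-D3/def2-TZVP in the gas phase (above the product as the data set optimised it).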